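In the step `CC[n:3]1[n:7][c:1](CC(C)C)[o:4][c:2]1=O>>CC[N-:3][N+:7]#[C:1]CC(C)C.O=[C:2]=[O:4]`, an ethyl group sits on N3, an isobutyl group sits on C1, and C2 carries the carbonyl oxygen; N7 and O4 bear no group of their own. The ring as drawn has five atoms. On the right-hand side that ring is gone: the ethyl group remains on N3, which now bears a formal negative charge, N7 bears a formal positive charge, and the isobutyl group remains on C1, with C1-N7 drawn as a triple bond. As drawn, from left to right, this step is a loss of carbon dioxide from a 1,3,4-oxadiazol-2(3H)-one to a nitrile imine. Two bonds break as drawn, C1-O4 and N3-C2, and C2-O4 rises to a double bond in the small molecule that leaves.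

The saddle point and the minima on both sides were optimised at B3LYP-D3(BJ)/def2-SVP, and every other level discussed here is a single point on those structures. How high is the barrier at the level of the optimisation? What is the reaction energy there? And how far do the barrier and the reaction energy differ from level to level?

Unless something else is named, an energy here is an electronic energy at B3LYP-D3(BJ)/def2-SVP in the gas phase and a barrier is counted from the reactant at its lowest located minimum. The step as drawn carries a barrier of 53.3 kcal/mol in electronic energy above the reactant at its lowest located minimum at B3LYP-D3(BJ)/def2-SVP in the gas phase. Its two sides are separated by a reaction energy of 50.2 kcal/mol in electronic energy between the separate, relaxed molecules of the two sides at B3LYP-D3(BJ)/def2-SVP in the gas phase.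

The same structures now go to M06-2X/6-31G(d). The saddle point here carries a barrier of 60.7 kcal/mol in electronic energy above the reactant at its lowest located minimum at M06-2X/6-31G(d)//B3LYP-D3(BJ)/def2-SVP in the gas phase. For the two sides, this single point yields a reaction energy of 58.3 kcal/mol in electronic energy between the separate, relaxed molecules of the two sides at M06-2X/6-31G(d)//B3LYP-D3(BJ)/def2-SVP in the gas phase. What is the shift in the barrier? With B3LYP-D3(BJ)/def2-SVP as the reference, M06-2X/6-31G(d)//B3LYP-D3(BJ)/def2-SVP gives a barrier, counted from the reactant at its lowest located minimum, that is 7.4 kcal/mol higher, in electronic energy in the gas phase.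

The basis set changes next, with M06-2X/6-311+G(d,p). The calculation gives a barrier of 56.7 kcal/mol in electronic energy above the reactant at its lowest located minimum at M06-2X/6-311+G(d,p)//B3LYP-D3(BJ)/def2-SVP in the gas phase. Between reactant and products stands a reaction energy of 52.8 kcal/mol in electronic energy between the separate, relaxed molecules of the two sides at M06-2X/6-311+G(d,p)//B3LYP-D3(BJ)/def2-SVP in the gas phase. And the shift for this pairing? With B3LYP-D3(BJ)/def2-SVP as the reference, M06-2X/6-311+G(d,p)//B3LYP-D3(BJ)/def2-SVP gives a barrier, counted from the reactant at its lowest located minimum, that is 3.4 kcal/mol higher, in electronic energy in the gas phase.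

A second functional enters with ωB97X-D/def2-SVP. For the same saddle point, this single point yields a barrier of 59.9 kcal/mol in electronic energy above the reactant at its lowest located minimum at ωB97X-D/def2-SVP//B3LYP-D3(BJ)/def2-SVP in the gas phase. The two sides of the step are separated by a reaction energy of 57.4 kcal/mol in electronic energy between the separate, relaxed molecules of the two sides at ωB97X-D/def2-SVP//B3LYP-D3(BJ)/def2-SVP in the gas phase. How large is the shift here? With B3LYP-D3(BJ)/def2-SVP as the reference, ωB97X-D/def2-SVP//B3LYP-D3(BJ)/def2-SVP gives a barrier, counted from the reactant at its lowest located minimum, that is 6.6 kcal/mol higher, in electronic energy in the gas phase.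

Its basis set is then exchanged, which brings ωB97X-D/def2-TZVP. The saddle point now carries a barrier of 57.9 kcal/mol in electronic energy above the reactant at its lowest located minimum at ωB97X-D/def2-TZVP//B3LYP-D3(BJ)/def2-SVP in the gas phase. The step as a whole comes to a reaction energy of 50.4 kcal/mol in electronic energy between the separate, relaxed molecules of the two sides at ωB97X-D/def2-TZVP//B3LYP-D3(BJ)/def2-SVP in the gas phase. Against the level of the optimisation, with B3LYP-D3(BJ)/def2-SVP as the reference, ωB97X-D/def2-TZVP//B3LYP-D3(BJ)/def2-SVP gives a barrier, counted from the reactant at its lowest located minimum, that is 4.6 kcal/mol higher, in electronic energy in the gas phase.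

One pairing remains, ωB97X-D/6-311+G(d,p). Its single point on the saddle point yields a barrier of 56.6 kcal/mol in electronic energy above the reactant at its lowest located minimum at ωB97X-D/6-311+G(d,p)//B3LYP-D3(BJ)/def2-SVP in the gas phase. Reactant and products are separated by a reaction energy of 51.1 kcal/mol in electronic energy between the separate, relaxed molecules of the two sides at ωB97X-D/6-311+G(d,p)//B3LYP-D3(BJ)/def2-SVP in the gas phase. The shift closes the series: with B3LYP-D3(BJ)/def2-SVP as the reference, ωB97X-D/6-311+G(d,p)//B3LYP-D3(BJ)/def2-SVP gives a barrier, counted from the reactant at its lowest located minimum, that is 3.3 kcal/mol higher, in electronic energy in the gas phase.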